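Let us start with what the drawing tells us. The reactant `N/[CH:5]=[CH:6]\[N:9]=[CH2:2]` is an open chain of four reacting atoms. C5 carries an amino group and is doubly bonded to C6. C6 is singly bonded to N9, and N9 is doubly bonded to the methylene end C2. The product `N[CH:5]1[CH2:2][N:9]=[CH:6]1` is a ring of four atoms, still with the amino group on C5.

Which bonds must change? C5-C2 forms, and that closes the ring. C6-C5 drops to a single bond. C6-N9 rises to a double bond. C2-N9 drops to a single bond. Nothing breaks outright, and the reacting atoms at the transition state make up a ring of four atoms.

What would one expect from the structures alone? The forecaster reasoned that one forming bond and no breaking bond should give a path through one transition state in one continuous stage. It reasoned that a small ring replacing a conjugated chain should be costly, and that the transition state would already pay for much of this. The forecaster thought that the amino group on C5 and the nitrogen N9 next to C2 would soften the cost somewhat, so it expected a barrier that stays high all the same. The forecaster held that the product should lie above the reactant, so it expected a late transition state with the ring close to shut.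

Now we walk along the path, and we need conventions. For everything that comes, energies are given in electronic energy at B3LYP-D3(BJ)/def2-SVP in the gas phase, unless something else is named, and a barrier is counted from the minimum at the reactant end of the path. Also, bond orders are Wiberg bond orders in the IAO basis.

The thing to watch is the gap between the two chain ends. At the top of the profile, 50% into the stretch of the path in which the bonds change, the electronic energy at B3LYP-D3(BJ)/def2-SVP in the gas phase stands at 52.5 kcal/mol above the minimum at the reactant end of the path; C5-C2 is 2.15 Å long (bond order 0.57). On the location of the saddle point, the transition state lies at 50% of the stretch of the path in which the bonds change. On that question, the blind forecast that the transition state would be late does not hold: judged by how far the bond changes have come, the transition state is central.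

How high is the climb? The calculation gives a barrier of 52.5 kcal/mol in electronic energy above the minimum at the reactant end of the path at B3LYP-D3(BJ)/def2-SVP in the gas phase. Right beside it, the calculation gives a barrier of 50.2 kcal/mol in electronic energy above the minimum at the reactant end of the path at ωB97M-V/def2-TZVP//B3LYP-D3(BJ)/def2-SVP in the gas phase. As for the height, the blind forecast of 42.0 kcal/mol for the barrier in electronic energy above the minimum at the reactant end of the path at B3LYP-D3(BJ)/def2-SVP in the gas phase came out 10.5 kcal/mol too low.

Next we look at the same pair of atoms near the product end of the stretch, where the ring is taking its final form. There, 97% into the stretch of the path in which the bonds change, the electronic energy at B3LYP-D3(BJ)/def2-SVP in the gas phase stands at 28.5 kcal/mol above the minimum at the reactant end of the path; C5-C2 is 1.79 Å long (bond order 0.92).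

What remains is the form of the profile as a whole between these points. On that, the blind forecast that the path would run in one stage holds: the path has a single stage.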